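What can be known before any calculation? The forecaster could see the structures and the bonds that change; what it could not see was any number of the calculation. The step as drawn is `C[C:7]1(C)[CH:2]=[C:6](C#N)[CH:3]=[CH:1][S:5]1>>C[C:7](C)=[CH:2]/[C:6](C#N)=[CH:3]\[CH:1]=[S:5]`. In the ring of the reactant, S5 is bonded to C1 and to C7, the two methyl groups stand on C7, and the cyano group stands on C6. The step drawn here, read from left to right, is a six-electron ring opening of a 2H-thiopyran, in which the bond from sulfur to the saturated ring carbon breaks, to an open-chain thiocarbonyl compound with a cis middle double bond. On paper, S5-C7 breaks, S5-C1, C7-C2 and C6-C3 each rise to a double bond, and C2-C6 and C3-C1 each drop to a single bond.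

What can be reasoned from that drawing alone? The forecaster reasoned that the opening would trade a carbon-sulfur single bond and a carbon-carbon double bond for a weak carbon-sulfur double bond, a mistaken tally, since no carbon-carbon double bond is lost overall. It concluded that the opening should cost energy. It expected a late transition state with S5-C7 stretched. The forecaster thought that the two methyl groups on C7 would lower the barrier by stabilizing the character developing at C7 as the bond lengthens. It thought that the cyano group on C6 would smooth the transition state by extending conjugation. The forecaster argued that poor overlap of the large sulfur with carbon would weaken the pericyclic stabilization. From this balance it expected a definite barrier, a definite S5-C7 length at the transition state and a late position.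

That leaves three things to check: how long, how far along, how high. Before those, what has to be known is whether one saddle point links the two ends. The path has a single stage, and its saddle point carries a single imaginary frequency of 241i cm-1.

How far must S5 and C7 part? The optimised structures have S5-C7 measuring 1.86 Å at the reactant end of the path and S5-C7 measuring 2.67 Å at the transition state. The forecast of 2.35 Å for S5-C7 came out 0.32 Å too short.

A distance leaves open how much of the bond has gone, and a sceptic wants a second measure. The charges are IAO charges and the bond orders are of Wiberg's kind, in the IAO basis, at B3LYP-D3(BJ)/def2-SVP. There remains a bond order of 0.26 for S5-C7 at the transition state, and S5-C7 stands at 75% of its change in bond order. What of the bonds of the open chain? The saddle point structure has a bond order of 1.57 for S5-C1, a bond order of 1.47 for C7-C2 and a bond order of 1.38 for C6-C3. The other side of the exchange is a bond order of 1.29 for C2-C6 and a bond order of 1.36 for C3-C1. As to where the saddle point lies on the path, the blind forecast that the transition state would be late holds: the transition state is late.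

Energies remain, and they need a stated convention. The setting, unless another is named: electronic energy, B3LYP-D3(BJ)/def2-TZVP//B3LYP-D3(BJ)/def2-SVP, the gas phase, with a barrier measured from the minimum at the reactant end of the path. What does the open chain cost? The product comes with a 19.3 kcal/mol reaction energy in electronic energy between the minima at the two ends of the path at B3LYP-D3(BJ)/def2-TZVP//B3LYP-D3(BJ)/def2-SVP in the gas phase.

Can the surrounding medium be ignored when the barrier is quoted? The barrier, counted from the reactant at its lowest located minimum, moves by 0.1 kcal/mol on the way from the gas phase into the SMD (solvation model based on density) continuum model of acetonitrile, at B3LYP-D3(BJ)/def2-SVP, in electronic energy: the two values count as about the same. The check in the other solvent is of the same form: the barrier, counted from the reactant at its lowest located minimum, moves by 0.0 kcal/mol on the way from the gas phase into the SMD (solvation model based on density) continuum model of toluene, at B3LYP-D3(BJ)/def2-SVP, in electronic energy: the two values count as about the same.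

How high is the barrier, and how much does the answer hang on the method chosen? Keeping the structures of the saddle point and of the minima on both sides as B3LYP-D3(BJ)/def2-SVP gave them, the barrier in electronic energy above the minimum at the reactant end of the path in the gas phase is 23.4 kcal/mol at B3LYP-D3(BJ)/def2-SVP, 27.6 kcal/mol at PBE0-D3(BJ)/def2-SVP, 31.9 kcal/mol at ωB97M-V/def2-TZVP, 29.2 kcal/mol at ωB97X-D/6-311+G(d,p) and 23.7 kcal/mol at B3LYP-D3(BJ)/def2-TZVP. The blind forecast of 28.0 kcal/mol for the barrier in electronic energy above the minimum at the reactant end of the path at B3LYP-D3(BJ)/def2-TZVP//B3LYP-D3(BJ)/def2-SVP in the gas phase came out 4.3 kcal/mol too high.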